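At the reactant end of the path stands `C[C:8](O[CH2:3]O)=[C:6](C)[CH3:9]`, every bond still as drawn. C8 and C6 share a double bond. C8 bears a methyl group and an oxygen, and that oxygen leads on to C3. C3 holds a hydroxyl group and the hydrogen H3. C6 bears two methyl groups, and one of them is C9 with its hydrogen H9.

The products are `C[C:8]1([C:6](C)=[CH2:9])O[CH:3]1O` and `[H][H]`. To get there, C3-H3 breaks and C9-H9 breaks, and the two freed hydrogens join as H3-H9 forms. C3-C8 forms as well, and with the oxygen between these two carbons the product holds a ring of three atoms. C8-C6 drops to a single bond, while C9-C6 rises to a double bond. At the transition state the reacting atoms form a ring of six atoms: C3, H3, H9, C9, C6 and C8.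

Three things are open. Do the two bonds to hydrogen give way one by one or jointly? Where on the path does the transition state lie? How high is the barrier?

Two conventions are needed to follow the path. For the energies, what follows is electronic energy at B3LYP-D3(BJ)/def2-SVP in the gas phase wherever nothing else is named, with each barrier counted from the minimum at the reactant end of the path. For the bonds, the bond orders are of Wiberg's kind, in the IAO basis.

The place to look now is the pair of hydrogens, each still held by its carbon, and the gap between C3 and C8. In the calculation, at 25% of the stretch of the path in which the bonds change the electronic energy at B3LYP-D3(BJ)/def2-SVP in the gas phase is 86.7 kcal/mol above the minimum at the reactant end of the path, with H3-H9 at 1.23 Å (bond order 0.21), C3-C8 at 1.86 Å (0.25), C3-H3 at 1.38 Å (0.65), C9-H9 at 1.38 Å (0.68).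

What of the sequence of the two bonds to hydrogen? Along the path C3-H3 and C9-H9 change together. Does this hold at the top of the path too? There, at the transition state, C3-H3 and C9-H9 are about equally far along.

Where is that top? On the computed path the transition state comes at 39% of the stretch of the path in which the bonds change. Measured on the bonds themselves, judged by how far the bond changes have come, the transition state is central.

How high is it? The path's own top corresponds to a barrier in electronic energy above the minimum at the reactant end of the path at B3LYP-D3(BJ)/def2-SVP in the gas phase that comes to 94.1 kcal/mol. A second energy on the same geometries yields a barrier in electronic energy above the minimum at the reactant end of the path at ωB97M-V/def2-TZVP//B3LYP-D3(BJ)/def2-SVP in the gas phase that comes to 97.9 kcal/mol.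

What remains is the product end. The things to look at there are the hydrogen molecule, its distance from the two carbons it came from, and the new side of the small ring between C3 and C8. Close to the end of the stretch, at 96% of the stretch of the path in which the bonds change the electronic energy at B3LYP-D3(BJ)/def2-SVP in the gas phase is 64.2 kcal/mol above the minimum at the reactant end of the path, with H3-H9 at 0.76 Å (bond order 0.93), C3-C8 at 1.60 Å (0.84), C3-H3 at 2.07 Å (0.03), C9-H9 at 2.03 Å (0.05).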